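The forecaster saw the two drawn molecules, the cyclobutanone they give, and the list of bonds that change. It saw no energy, no length and no bond order from the calculation. To set the names, partner A is `C[C:9](C)=[C:8]=O`, which bears C8 and C9, and partner B is `[CH:4]1=[CH:2]OCC1`, which bears C2 and C4. Their union gives `C[C:9]1(C)[C:8](=O)[C@@H:4]2CCO[C@@H:2]21`, a four-membered ketone ring fused to the five-membered ether ring. As drawn, C8 is the middle carbon of the cumulated system and carries the carbonyl oxygen, while C9 carries the two methyl groups. In the other molecule C2 is bonded to the ring oxygen and C4 is its neighbour across the double bond. C8-C4 forms and C9-C2 forms in the same step.

The forecaster reasoned that the ring oxygen on C2 pushes electron density onto C4, and that C4 would be the attacking end of the double bond. It thought C8 should be the site that receives the attack, since it bears the carbonyl group. The forecaster concluded that C8-C4 should already be a fairly short contact at the transition state. C9-C2 was expected to stay long there, since the forecaster judged that the methyl groups on C9 get in the way and that the oxygen-bearing C2 would have no need to bond soon. The forecaster pictured a strong electrophile meeting a strong nucleophile, so it expected a climb that is easy to make from the preformed complex. It argued that the heavy atoms would have moved only a short way from their starting arrangement, so the transition state should come early on the path.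

Now the geometry of the optimised saddle point. For the bond to the carbonyl carbon it has C8-C4 measuring 1.88 Å at the transition state. On this distance, the forecast of 2.05 Å for C8-C4 came out 0.17 Å too long. The other contact, between the dimethyl carbon and the carbon next to oxygen, appears as C9-C2 measuring 2.93 Å. The forecast of 2.75 Å for C9-C2 came out 0.18 Å too short. For scale, the closed ring has C8-C4 measuring 1.54 Å at the product end of the path and C9-C2 measuring 1.56 Å.

How far have the bonds come at that point? A word on definitions: bond orders are Wiberg bond orders in the IAO basis and charges are IAO charges, at B3LYP-D3(BJ)/def2-SVP. In these terms C8-C4 stands at 52% of its change in bond order at the transition state, and C9-C2 stands at 9% of its change in bond order. For the pair, the two forming bonds have made 30% of their change in bond order on average. The two double bonds that give way are found with a C9-C8 bond order of 1.53 and a C4-C2 bond order of 1.33. Electrons have moved between the molecules as well: partner B has given up 0.35 e of charge at the transition state. Regarding the place of the saddle point on the path, the blind forecast that the transition state would be early holds: the saddle point is early.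

What remains is the height of the climb, and the convention comes with it: barriers are counted from the complex of the two partners; unless something else is named they are given in electronic energy, in the gas phase, at PBE0-D3(BJ)/def2-TZVP//B3LYP-D3(BJ)/def2-SVP. The step as a whole shows a reaction energy of -27.6 kcal/mol in electronic energy between the minima at the two ends of the path at PBE0-D3(BJ)/def2-TZVP//B3LYP-D3(BJ)/def2-SVP in the gas phase. The choice of functional matters for the height: one alternative returns a barrier of 17.3 kcal/mol in electronic energy above the complex of the two partners at ωB97X-D/6-311+G(d,p)//B3LYP-D3(BJ)/def2-SVP in the gas phase, and another has a barrier of 16.3 kcal/mol in electronic energy above the complex of the two partners at B3LYP-D3(BJ)/def2-TZVP//B3LYP-D3(BJ)/def2-SVP in the gas phase. At the reference method the calculation finds a barrier of 12.5 kcal/mol in electronic energy above the complex of the two partners at PBE0-D3(BJ)/def2-TZVP//B3LYP-D3(BJ)/def2-SVP in the gas phase. Set against that number, the blind forecast of 13.0 kcal/mol for the barrier in electronic energy above the complex of the two partners at PBE0-D3(BJ)/def2-TZVP//B3LYP-D3(BJ)/def2-SVP in the gas phase came out 0.5 kcal/mol too high, which counts as a hit.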